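On the board we have `C/[C:4](=[CH:5]/[C:7](c1ccc(Cl)cc1)=[O:6])[O:8][CH:2]=O>>C[C:4](/[CH:5]=[C:7](/c1ccc(Cl)cc1)[O:6][CH:2]=O)=[O:8]`. In the reactant the formyl group sits on O8, and O8 sits on C4, which also carries the methyl group. C5 links C4 to C7, and C7 carries the chlorophenyl ring and the ketone oxygen O6. In the product the formyl group sits on O6, and C4 is the ketone carbon.

As drawn, from left to right, this step is a 1,5-shift of an acyl group between the two oxygens of an enol ester of a 1,3-dicarbonyl compound.

Reading across the arrow, O6-C2 forms and O8-C2 breaks. C4-O8 rises to a double bond and O6-C7 drops to a single bond. C7-C5 rises to a double bond and C5-C4 drops to a single bond.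

What height should we write beside this arrow? The forecaster reasoned that the formyl carbon must accept the incoming oxygen while the electrons of the chain reorganise. The forecaster judged the small formyl carbon to be well suited to this shift. It expected the lack of a catalyst to keep the climb from being an easy one.

And which end should lie lower? The forecaster reasoned that an aryl ring on a ketone carbonyl should be better stabilised than an aryl ring on an enol ester carbon. It expected the product to lie above the reactant.

Now we turn to the energies. Unless something else is named, an energy here is an electronic energy at ωB97M-V/def2-TZVP on geometries from B3LYP-D3(BJ)/def2-SVP in the gas phase and a barrier is counted from the reactant at its lowest located minimum.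

We begin with the bare electronic energy, where the calculation gives a barrier of 11.6 kcal/mol at ωB97M-V/def2-TZVP//B3LYP-D3(BJ)/def2-SVP in the gas phase, in electronic energy, above the reactant at its lowest located minimum. As to the height of the climb, the blind forecast of 28.0 kcal/mol for the barrier in electronic energy above the reactant at its lowest located minimum at ωB97M-V/def2-TZVP//B3LYP-D3(BJ)/def2-SVP in the gas phase was 16.4 kcal/mol too high.

Next we move through the kinds of energy, one line at a time. Zero-point energy is the vibrational energy that a molecule retains even at absolute zero. With that term included, we write a barrier of 11.3 kcal/mol at ωB97M-V/def2-TZVP//B3LYP-D3(BJ)/def2-SVP in the gas phase, in electronic energy with zero-point energy, above the reactant at its lowest located minimum. Enthalpy brings us to a barrier of 10.7 kcal/mol at ωB97M-V/def2-TZVP//B3LYP-D3(BJ)/def2-SVP in the gas phase, in enthalpy, above the reactant at its lowest located minimum. The harmonic free energy gives a barrier of 12.5 kcal/mol at ωB97M-V/def2-TZVP//B3LYP-D3(BJ)/def2-SVP in the gas phase, in free energy (harmonic, 1 atm), above the reactant at its lowest located minimum. Treating the low modes differently, we reach a barrier of 12.0 kcal/mol at ωB97M-V/def2-TZVP//B3LYP-D3(BJ)/def2-SVP in the gas phase, in free energy (low modes after Grimme, 1 atm), above the reactant at its lowest located minimum. For the other standard state, we have a barrier of 12.5 kcal/mol at ωB97M-V/def2-TZVP//B3LYP-D3(BJ)/def2-SVP in the gas phase, in free energy (harmonic, 1 M), above the reactant at its lowest located minimum and a barrier of 12.0 kcal/mol at ωB97M-V/def2-TZVP//B3LYP-D3(BJ)/def2-SVP in the gas phase, in free energy (low modes after Grimme, 1 M), above the reactant at its lowest located minimum.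

Let us now keep the structures and change the method. With the saddle point and the minima on both sides kept as optimised at B3LYP-D3(BJ)/def2-SVP, the barrier in electronic energy above the reactant at its lowest located minimum in the gas phase comes to 10.4 kcal/mol at B3LYP-D3(BJ)/def2-SVP, 13.3 kcal/mol at M06-2X/def2-TZVP, 9.5 kcal/mol at PBE0-D3(BJ)/def2-SVP, 11.9 kcal/mol at ωB97X-D/def2-TZVP and 11.6 kcal/mol at ωB97M-V/def2-TZVP.

We can also take the methods one by one. First on our list, with B3LYP-D3(BJ)/def2-SVP as the reference, M06-2X/def2-TZVP//B3LYP-D3(BJ)/def2-SVP gives a barrier, counted from the reactant at its lowest located minimum, that is 2.9 kcal/mol higher, in electronic energy in the gas phase. Second on our list, with B3LYP-D3(BJ)/def2-SVP as the reference, ωB97X-D/def2-TZVP//B3LYP-D3(BJ)/def2-SVP gives a barrier, counted from the reactant at its lowest located minimum, that is 1.5 kcal/mol higher, in electronic energy in the gas phase. Third on our list, with B3LYP-D3(BJ)/def2-SVP as the reference, PBE0-D3(BJ)/def2-SVP//B3LYP-D3(BJ)/def2-SVP moves the barrier, counted from the reactant at its lowest located minimum, by no more than 0.9 kcal/mol, in electronic energy in the gas phase: the two values count as about the same.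

Where does the step lead? The path ends with a 0.6 kcal/mol reaction energy at ωB97M-V/def2-TZVP//B3LYP-D3(BJ)/def2-SVP in the gas phase, in electronic energy, between the minima at the two ends of the path. The geometry's own method yields a 0.5 kcal/mol reaction energy at B3LYP-D3(BJ)/def2-SVP in the gas phase, in electronic energy, between the minima at the two ends of the path. We also note a 0.6 kcal/mol reaction energy at ωB97M-V/def2-TZVP//B3LYP-D3(BJ)/def2-SVP in the gas phase, in electronic energy, between the reactant and the product, each at its lowest located minimum. The blind forecast of 2.0 kcal/mol for the reaction energy in electronic energy between the reactant and the product, each at its lowest located minimum at ωB97M-V/def2-TZVP//B3LYP-D3(BJ)/def2-SVP in the gas phase was 1.4 kcal/mol too high, which counts as a hit.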